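What does the step `[CH:7]#[CH:6].C1CC1O[BH:1]OC1CC1>>C1CC1O[B:1](OC1CC1)[CH:7]=[CH2:6]` make and break, and what barrier does the calculation give for it? C7-B1 and C6-H1 have to form, and B1-H1 has to break. As drawn, from left to right, this step is a hydroboration of an alkyne by a free monomeric borane, boron and hydrogen adding to one side over four centres. The alkyne is ethyne, `[CH:7]#[CH:6]`: C7 and C6 are joined by a triple bond, and each carbon carries one hydrogen of its own. The borane is `C1CC1O[BH:1]OC1CC1`. Its boron, B1, bears three atoms: the hydrogen H1 and two oxygens. Each of those oxygens carries a cyclopropyl group, a three-membered carbon ring. The two ends of the triple bond are alike as drawn, and the labels name C7 as the carbon that takes boron and C6 as the carbon that takes H1. The product is `C1CC1O[B:1](OC1CC1)[CH:7]=[CH2:6]`. In it C7 bears B1 and its own hydrogen, C6 bears the former H1 and its own hydrogen, and C7-C6 is drawn as a double bond, while B1 bears C7 in place of H1.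

Barriers from the separated molecules, in electronic energy, in the gas phase, on geometries optimised at B3LYP-D3(BJ)/def2-SVP. At B3LYP-D3(BJ)/def2-SVP this step's barrier is 29.6 kcal/mol, at B3LYP-D3(BJ)/def2-TZVP 34.8 kcal/mol: a move by +5.2 kcal/mol. The class's own record, 67 steps computed alike: a median move of +4.1 kcal/mol, eight of ten from +3.5 kcal/mol to +5.6 kcal/mol: this step lies inside that span. The barrier at B3LYP-D3(BJ)/def2-TZVP of a next step computed alike is estimated by its barrier at B3LYP-D3(BJ)/def2-SVP with the class's median added, give or take 1.5 kcal/mol: the sum lay that near in eight of ten or more of the steps counted. With nothing added this step's barriers at B3LYP-D3(BJ)/def2-SVP and at B3LYP-D3(BJ)/def2-TZVP lie 5.2 kcal/mol apart; once the median is added the distance is 1.1 kcal/mol (the sum: 33.7 kcal/mol): within the allowance. This step is one of the 67 steps counted.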